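Let us start with what is on the board: the nitrone `C1CC1[N+:6](=[CH2:3])[O-:9]` and the alkyne `FC(F)[C:2]#[CH:4]`. In the nitrone, C3 is a methylene end, double-bonded to N6. N6 carries the formal positive charge and a cyclopropyl group, and O9 carries the formal negative charge. In the alkyne, C4 bears a hydrogen and C2 bears the difluoromethyl group.

We can lay one molecule across the other in two ways. In one, `C1CC1[N+:6](=[CH2:3])[O-:9].FC(F)[C:2]#[CH:4]>>FC(F)[C:2]1=[CH:4][CH2:3][N:6](C2CC2)[O:9]1`, the new bonds are C3-C4 and O9-C2, and we call it the substituted carbon at oxygen path. In the other, `C1CC1[N+:6](=[CH2:3])[O-:9].FC(F)[C:2]#[CH:4]>>FC(F)[C:2]1=[CH:4][O:9][N:6](C2CC2)[CH2:3]1`, the new bonds are C3-C2 and O9-C4, and we call it the substituted carbon at carbon path. Either way two bonds form in the same step and a five-membered ring closes. C3-N6 drops to a single bond, and the triple bond of the alkyne becomes a double bond.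

What would one say from the structures alone? The forecaster reasoned that the difluoromethyl group would polarize the triple bond toward C2. It reasoned that C4 would then be the electron-poor end with the larger accepting lobe. The forecaster mistook C3 for the most nucleophilic end, which in a nitrone is the oxygen, and so thought that C3 should seek out C4. That pairing would put O9 on C2. The forecaster argued that the carbon-carbon bond would be the more demanding of the two forming bonds and should go to the hydrogen-bearing end. The forecaster expected that the substituted carbon at oxygen path would have the lower barrier.

The level here is ωB97M-V/def2-TZVP//B3LYP-D3(BJ)/def2-SVP in the gas phase and the kind of energy electronic energy, save where another is named; a barrier is measured from the separated molecules. The blind forecast that the substituted carbon at oxygen path would have the lower barrier does not hold: the barrier in electronic energy above the separated molecules at ωB97M-V/def2-TZVP//B3LYP-D3(BJ)/def2-SVP in the gas phase on the substituted carbon at carbon path, 9.7 kcal/mol, and that on the substituted carbon at oxygen path, 9.0 kcal/mol, are about the same. For the gap itself, the barrier in electronic energy above the separated molecules at ωB97M-V/def2-TZVP//B3LYP-D3(BJ)/def2-SVP in the gas phase of the substituted carbon at oxygen path and that of the substituted carbon at carbon path lie 0.7 kcal/mol apart, which counts as about the same. The substituted carbon at oxygen path and the substituted carbon at carbon path lie too close to name a winner.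

Now let us walk each path to its saddle point and ask what the atoms are doing there. At each transition state the reacting atoms form a ring of five atoms. To talk about how far a bond has come, we need our terms: charges are IAO charges and bond orders are Wiberg bond orders in the IAO basis, at B3LYP-D3(BJ)/def2-SVP. We take the new bonds one drawing at a time. C3-C4 stands at 37% of its change in bond order at the transition state of the substituted carbon at oxygen path, and O9-C2 stands at 27% of its change in bond order. Over on the rival drawing, C3-C2 stands at 32% of its change in bond order at the transition state of the substituted carbon at carbon path, and O9-C4 stands at 30% of its change in bond order. C3-C2 and O9-C4 are about equally far along at the transition state of the substituted carbon at carbon path. For the place of the saddle point along the path, the transition state is early in both paths.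

Then we turn to charge, beginning with the two nitrone atoms that make the new bonds. The two paths are about the same in the charge on C3 and the charge on O9, all at the transition state. We move across to the alkyne carbons. Here we have -0.22 e on C4 at the transition state of the substituted carbon at oxygen path, beside -0.03 e on C2. For the other orientation we have -0.14 e on C2 at the transition state of the substituted carbon at carbon path, beside -0.12 e on C4.

Let us look past the saddle points to the two rings, `FC(F)C1=CCN(C2CC2)O1` and `FC(F)C1=CON(C2CC2)C1`. The reaction energy in electronic energy between the separate, relaxed molecules of the two sides at ωB97M-V/def2-TZVP//B3LYP-D3(BJ)/def2-SVP in the gas phase on the substituted carbon at oxygen path, -54.9 kcal/mol, is higher than that on the substituted carbon at carbon path, -57.1 kcal/mol. One more pair of barriers goes on the board. The barrier in electronic energy above the separated molecules at B3LYP-D3(BJ)/def2-SVP in the gas phase on the substituted carbon at carbon path, 5.1 kcal/mol, is higher than that on the substituted carbon at oxygen path, 3.3 kcal/mol.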